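`C[C:8](=[CH:3][CH-:9][N+:10](c1cccc([N+](=O)[O-])c1)=[CH2:6])[CH3:2]>>C[C:8](/[CH:3]=[CH:9]\[N:10](c1cccc([N+](=O)[O-])c1)[CH3:6])=[CH2:2]`

`C[C:8](=[CH:3][CH-:9][N+:10](c1ccc([N+](=O)[O-])cc1)=[CH2:6])[CH3:2]>>C[C:8](/[CH:3]=[CH:9]\[N:10](c1ccc([N+](=O)[O-])cc1)[CH3:6])=[CH2:2]`

Taken from left to right as drawn, each of the two reactions is a [1,6] shift of hydrogen from a methyl group, cis to the dipole on the far carbon of the vinyl group, to the methylene end of a vinyl azomethine ylide, giving an N-methyl-1-aminodiene.

In the 3-nitrophenyl member and the 4-nitrophenyl member alike, the bonds that change lie among the same seven named atoms: C2, C3, C6, C8, C9, N10 and H2. On the left-hand side of each reaction stands the ylide: N10 carries a formal positive charge and a double bond to the methylene carbon C6, and C9, bonded to N10, carries a formal negative charge. C9 is joined by a single bond to C3, C3 by a double bond to C8, and C8 bears two methyl groups, one of them C2, which holds H2. On the right-hand side stands the aminodiene, with no formal charge on N10 or C9. There C6 is a methyl group on N10, and C2 is a methylene end on C8. The right-hand side has the new bond H2-C6, and H2-C2 is lost. N10-C6 drops to a single bond, C2-C8 rises to a double bond, C8-C3 drops to a single bond, and C3-C9 rises to a double bond, with C8 and N10 cis on that bond. The one group that is changed is the nitro group on the phenyl ring bonded to N10. N10 is an atom whose bonds change, and the ring stands directly on it on both sides. The nitro group stands further off, on a ring carbon: meta to the carbon bonded to N10 in the 3-nitrophenyl member, para to it in the 4-nitrophenyl member.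

Both reaction energies are defined alike: the difference between the reactant and the product, each at its lowest located minimum, with the left-hand side subtracted; neither the kind of energy nor the level changes: each number is an electronic reaction energy at B3LYP-D3(BJ)/def2-SVP; lower means more negative or less positive, and a lower member is named only where the two differ by more than 1.0 kcal/mol; structures are not part of the comparison: reactants and products are the gas-phase ones in both media.

In the gas phase the 3-nitrophenyl member shows a reaction energy of -26.6 kcal/mol, the 4-nitrophenyl member one of -28.4 kcal/mol: the 4-nitrophenyl member is lower in reaction energy by 1.8 kcal/mol.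

In a conductor-like polarizable continuum model of acetonitrile the reaction energy of the 3-nitrophenyl member is -26.3 kcal/mol and that of the 4-nitrophenyl member -29.7 kcal/mol; the two differ by 3.4 kcal/mol, with the 4-nitrophenyl member the lower.

The difference, the 4-nitrophenyl member's reaction energy less the 3-nitrophenyl member's, is what a formal exchange would cost or give: the 4-nitrophenyl member's reaction forwards together with the 3-nitrophenyl member's backwards.

On going from the gas phase to the conductor-like model of acetonitrile the reaction energy of the 3-nitrophenyl member shifts by +0.3 kcal/mol, the one of the 4-nitrophenyl member by -1.3 kcal/mol; that takes the difference from -1.8 kcal/mol to -3.4 kcal/mol: a change of 1.6 kcal/mol.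

Within the class (58 counted pairs from 63 reactions), the median sizes are 0.8 kcal/mol for the shift of a reaction energy and 1.3 kcal/mol for the change of a difference; in eight pairs out of ten the change stays at 2.0 kcal/mol or less; a lower member can be named in the gas phase in 51 pairs: in the conductor-like model of acetonitrile the same member is lower in 51, the other in none, and the call is too close in none; the pairs counted for the class include this pair.

Looking ahead to the next pair of this class, the difference in the gas phase is kept as the estimate in the conductor-like model of acetonitrile, with 2.0 kcal/mol either way covering eight cases out of ten; of the 51 ranked pairs the ranking survives in 51; in this class one reaction energy alone shifts no more than a difference changes: 0.8 kcal/mol against 1.3 kcal/mol in the median; what is measured is the change of medium, not the error of the continuum model.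

Held against that rule, this pair's difference changes by 1.6 kcal/mol, within the rule's 2.0 kcal/mol; the ranking is the same both times: the 4-nitrophenyl member lies lower in the gas phase and in the conductor-like model of acetonitrile.

How often such an estimate holds was counted on some computed cases of the class; for further cases it may hold less often.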